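`C[C:5](=O)[CH2:6]C[C:9]#[N:3]>>C[C:5](=O)[N:3]=[C:9]1C[CH2:6]1`

The chain carries an acetyl group at one end and a cyano group at the other, with two methylene groups between them. In the product a cyclopropane ring bears an exocyclic imine whose nitrogen holds the acetyl group. C6-C9 forms, C5-N3 forms, C6-C5 breaks. Of these three, has the bond between the carbonyl carbon and its neighbouring methylene carbon come furthest at the transition state?

Reactant end of the path, transition state, product end: in that order, the Wiberg orders (IAO basis, at B3LYP-D3(BJ)/def2-SVP) of the bonds that change: C6-C9 0.01, 0.35, 0.99; C5-N3 0.00, 0.50, 1.05; C6-C5 0.97, 0.34, 0.01; C9-N3 2.89, 2.24, 1.88.

C6-C5 is the bond that ties the acetyl group to the chain, and C6-C9 is the bond that closes the three-membered ring. In the calculation, among the bonds that form or break the one furthest along at the transition state is C6-C5, which breaks, at 66% of its change in bond order; the one least far along is C6-C9, which forms, at 34%.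

The IAO charges on the labelled atoms, at B3LYP-D3(BJ)/def2-SVP, in e, again at the reactant end of the path, the transition state and the product end: C6 -0.28, -0.42, -0.31; C5 0.39, 0.45, 0.46; N3 -0.24, -0.28, -0.28; C9 0.13, 0.23, 0.20.

C6 is the methylene carbon next to the carbonyl group, with the other methylene carbon of the chain on its far side. For this atom the computed charges show that of the three places it is at the transition state that C6 is most negative: by 0.14 e against the reactant end of the path, by 0.11 e against the product end.

C9 is the carbon of the cyano group, bonded to the nitrogen N3 and to the methylene carbon that is unlabelled in the drawing. By the same charges, on the way to the transition state C9 has become more positive by 0.10 e: the largest such shift among the labelled atoms.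

Taken together, the labelled atoms bear more charge, whatever its sign, at the transition state than at either end of the path.

The Wiberg orders of an atom's own changing bonds, summed at the reactant end of the path, then at the transition state, then at the product end: C6 (C6-C9 and C6-C5): 0.98, 0.69, 1.00, with its lowest value at the transition state; C9 (C6-C9 and C9-N3): 2.90, 2.59, 2.87, with its lowest value at the transition state.

Lowest at the transition state, by 0.10 or more against both ends, in 95, neither lowest nor highest by that much in 5, highest in 0: that is how the sum of the orders of an atom's changing bonds stands in every 100 labelled atoms, in the steps computed for this set as this one was, that have two or more such bonds and are more negative at the transition state than at either end of the path; C6 is among the 95 with the lowest sum at the transition state.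

The four reacting atoms C5, C6, C9 and N3 form a ring at the transition state. For this passage of the acetyl group from carbon to nitrogen the calculation gives a barrier in electronic energy above the minimum at the reactant end of the path at ωB97M-V/def2-TZVP//B3LYP-D3(BJ)/def2-SVP in the gas phase that comes to 90.2 kcal/mol.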